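`C[Si](C)(C)O/[CH:7]=[CH:6]/[CH2:4][O:5][C:3](C)=[CH2:2]`

Start with the ring of six atoms that the reacting atoms form at the saddle point, C2, C3, O5, C4, C6 and C7, in this reaction: `C[Si](C)(C)O/[CH:7]=[CH:6]/[CH2:4][O:5][C:3](C)=[CH2:2]>>C[Si](C)(C)O[C@@H:7]([CH2:2][C:3](C)=[O:5])[CH:6]=[CH2:4]`. As drawn, from left to right, this step is a Claisen-type [3,3]-sigmatropic rearrangement of an allyl vinyl or allyl aryl ether, sulfide or amine.

What can you read off the reactant? C3 carries a methyl group, the methylene end C2 and the oxygen O5. From O5 the chain runs to C4, then to C6, and C6 is double-bonded to C7, which bears the trimethylsilyloxy group. And the product? Compare the two drawings and you find that C2-C7 forms and O5-C4 breaks. C3-O5 rises to a double bond, and so does C4-C6. C2-C3 drops to a single bond, and so does C6-C7.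

Where does the geometry come from? The saddle point, a boat, and the minima on both sides were optimised at B3LYP-D3(BJ)/def2-SVP, and every other level you meet here is a single point on those structures. That leaves two open questions for you. How far does the barrier shift at each other level, and how high is it at each one? What follows is electronic energy at B3LYP-D3(BJ)/def2-SVP in the gas phase, with each barrier counted from the reactant at its lowest located minimum, wherever nothing else is named.

Begin with the shifts, taking the levels one at a time. For the first of them, in electronic energy in the gas phase, the change from B3LYP-D3(BJ)/def2-SVP to PBE0-D3(BJ)/def2-TZVP//B3LYP-D3(BJ)/def2-SVP raises the barrier, counted from the reactant at its lowest located minimum, by 2.4 kcal/mol. Now the second: in electronic energy in the gas phase, the change from B3LYP-D3(BJ)/def2-SVP to ωB97M-V/def2-TZVP//B3LYP-D3(BJ)/def2-SVP raises the barrier, counted from the reactant at its lowest located minimum, by 6.5 kcal/mol.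

What are the barriers themselves? Take the geometry's own level and then the others in the same order: with the saddle point and the minima on both sides kept as optimised at B3LYP-D3(BJ)/def2-SVP, the barrier in electronic energy above the reactant at its lowest located minimum in the gas phase comes to 27.5 kcal/mol at B3LYP-D3(BJ)/def2-SVP, 29.9 kcal/mol at PBE0-D3(BJ)/def2-TZVP and 34.0 kcal/mol at ωB97M-V/def2-TZVP.

And what separates the two ends of the step? The geometry's own level gives a -18.7 kcal/mol reaction energy at B3LYP-D3(BJ)/def2-SVP in the gas phase, in electronic energy, between the reactant and the product, each at its lowest located minimum. Next comes a -18.2 kcal/mol reaction energy at PBE0-D3(BJ)/def2-TZVP//B3LYP-D3(BJ)/def2-SVP in the gas phase, in electronic energy, between the reactant and the product, each at its lowest located minimum. The remaining figure is a -19.9 kcal/mol reaction energy at ωB97M-V/def2-TZVP//B3LYP-D3(BJ)/def2-SVP in the gas phase, in electronic energy, between the reactant and the product, each at its lowest located minimum.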